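Start with what you can read off the drawing: `CC(=O)[N-:8]/[N+:9](C)=[N:1]/C(F)F.FC(F)(F)[C:4]#[CH:3]>>CC(=O)[N:8]1[N:9](C)[N:1](C(F)F)[CH:3]=[C:4]1C(F)(F)F`. N8 carries the negative charge and an acetyl group. N9 next to it carries the positive charge and a methyl group, and N1 at the other end of the dipole bears the difluoromethyl group. On the alkyne, C3 holds the hydrogen and C4 holds the trifluoromethyl group. Which bonds must form? N1-C3 forms and N8-C4 forms, so a ring of five atoms closes: N8, N9, N1, C3 and C4. As drawn, from left to right, this step is a 1,3-dipolar cycloaddition of an azimine to an alkyne.

How high should the barrier be? The forecaster reasoned that the pairing would be well matched, with high-lying frontier orbitals on the dipole and a lowered accepting orbital on the alkyne. It reasoned that the acetyl group would temper the nucleophilicity of N8 and that distortion of the alkyne would keep the barrier from vanishing. The forecaster also expected a favourable reaction energy. Two new sigma bonds would replace two pi bonds, and the charge separation of the dipole would be neutralised.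

Now to the numbers. The level is ωB97M-V/def2-TZVP//B3LYP-D3(BJ)/def2-SVP in the gas phase and the energies are given in electronic energy, unless something else is named; a barrier is counted from the separated molecules. The calculation gives a 12.3 kcal/mol barrier in electronic energy above the separated molecules at ωB97M-V/def2-TZVP//B3LYP-D3(BJ)/def2-SVP in the gas phase. On the height of that climb, the blind forecast of 14.0 kcal/mol for the barrier in electronic energy above the separated molecules at ωB97M-V/def2-TZVP//B3LYP-D3(BJ)/def2-SVP in the gas phase was 1.7 kcal/mol too high, which counts as a hit.

But where do you count from? The partners meet in a complex at the reactant end of the path, and from there you face a 17.6 kcal/mol barrier in electronic energy above the complex of the two partners at ωB97M-V/def2-TZVP//B3LYP-D3(BJ)/def2-SVP in the gas phase. And how far apart do the two starting points lie on the level used for the geometries? Counted from the complex of the two partners the barrier in electronic energy at B3LYP-D3(BJ)/def2-SVP in the gas phase is 8.9 kcal/mol higher than counted from the separated molecules. One caution: in a basis of this size each partner borrows the other's basis functions once the two are close, which lowers the complex and the transition state by a few kcal/mol against the separated molecules (basis-set superposition).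

Now keep the structures and change the method. The barrier in electronic energy above the separated molecules in the gas phase, always with the saddle point and the minima on both sides as optimised at B3LYP-D3(BJ)/def2-SVP, comes to 4.8 kcal/mol at B3LYP-D3(BJ)/def2-SVP, 10.6 kcal/mol at M06-2X/6-311+G(d,p), 11.7 kcal/mol at ωB97X-D/6-311+G(d,p), 14.0 kcal/mol at ωB97X-D/def2-TZVP and 12.3 kcal/mol at ωB97M-V/def2-TZVP. What does each shift come to? Set against B3LYP-D3(BJ)/def2-SVP, M06-2X/6-311+G(d,p)//B3LYP-D3(BJ)/def2-SVP raises the barrier, counted from the separated molecules, by 5.8 kcal/mol, both in electronic energy in the gas phase. Next in the row, set against B3LYP-D3(BJ)/def2-SVP, ωB97X-D/6-311+G(d,p)//B3LYP-D3(BJ)/def2-SVP raises the barrier, counted from the separated molecules, by 6.9 kcal/mol, both in electronic energy in the gas phase. Third, set against B3LYP-D3(BJ)/def2-SVP, ωB97X-D/def2-TZVP//B3LYP-D3(BJ)/def2-SVP raises the barrier, counted from the separated molecules, by 9.2 kcal/mol, both in electronic energy in the gas phase.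

What about a surrounding medium? Going from the gas phase to a conductor-like polarizable continuum model of acetonitrile at B3LYP-D3(BJ)/def2-SVP, in electronic energy, raises the barrier, counted from the separated molecules, by 2.0 kcal/mol. With the second model of acetonitrile, going from the gas phase to the SMD (solvation model based on density) continuum model of acetonitrile at B3LYP-D3(BJ)/def2-SVP, in electronic energy, moves the barrier, counted from the separated molecules, by 0.8 kcal/mol, which counts as about the same. Turn to toluene: going from the gas phase to a conductor-like polarizable continuum model of toluene at B3LYP-D3(BJ)/def2-SVP, in electronic energy, raises the barrier, counted from the separated molecules, by 1.2 kcal/mol. With the second model of toluene, going from the gas phase to the SMD (solvation model based on density) continuum model of toluene at B3LYP-D3(BJ)/def2-SVP, in electronic energy, moves the barrier, counted from the separated molecules, by 0.1 kcal/mol, which counts as about the same.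

Where does the step lead? The path has a reaction energy in electronic energy between the minima at the two ends of the path at ωB97M-V/def2-TZVP//B3LYP-D3(BJ)/def2-SVP in the gas phase that comes to -61.2 kcal/mol. The geometry's own method gives a reaction energy in electronic energy between the minima at the two ends of the path at B3LYP-D3(BJ)/def2-SVP in the gas phase that comes to -59.4 kcal/mol. The step shows a reaction energy in electronic energy between the separate, relaxed molecules of the two sides at ωB97M-V/def2-TZVP//B3LYP-D3(BJ)/def2-SVP in the gas phase that comes to -71.6 kcal/mol. The blind forecast of -50.0 kcal/mol for the reaction energy in electronic energy between the separate, relaxed molecules of the two sides at ωB97M-V/def2-TZVP//B3LYP-D3(BJ)/def2-SVP in the gas phase was 21.6 kcal/mol too high.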